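Here are the two bonds to watch in `C/[C:2]([CH3:7])=[C:8](\C)[N-:4][N+:5]#[C:3]c1ccc(F)cc1>>C[C:2](=[CH2:7])/[C:8](C)=[N:4]\[N:5]=[CH:3]\c1ccc(F)cc1`: H7-C3 forms and H7-C7 breaks. Where does H7 start? On C7, a methyl carbon attached to C2, and C2 carries a second methyl group. Where does it land? On C3, the carbon at the other end of the chain, which bears the fluorophenyl ring. Walk along that chain yourself: C7, C2, C8, N4, N5, C3. On the left, C2 and C8 share a double bond, C8 carries a methyl group, N4 has a negative formal charge, N5 has a positive one, and N5-C3 is drawn triple. On the right, every atom is neutral as drawn. There, C7-C2 rises to a double bond, C8-N4 rises to a double bond, C2-C8 drops to a single bond, and N5-C3 is drawn double.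

The step drawn here, read from left to right, is a [1,6] shift of hydrogen from a methyl group, cis to the dipole on the far carbon of the vinyl group, to the nitrile carbon of an N-vinyl nitrile imine, giving an azine. This shift is one of two rival steps of this nitrile imine, and this calculation does not show it to beat the other, ring closure to a 4H-pyrazole.

Now to the energy. The saddle point and the minima on both sides were optimised at B3LYP-D3(BJ)/def2-SVP, and every other level you meet here is a single point on those geometries. So you have three questions to keep in mind. How high is the saddle point above the reactant? What does each of the other levels give? And how large is the difference from the geometry's own level? What follows is electronic energy at B3LYP-D3(BJ)/def2-SVP in the gas phase, with each barrier counted from the reactant at its lowest located minimum, wherever nothing else is named. For the passage of H7 from C7 to C3, the calculation gives a 22.1 kcal/mol barrier in electronic energy above the reactant at its lowest located minimum at B3LYP-D3(BJ)/def2-SVP in the gas phase. Next comes a 23.4 kcal/mol barrier in electronic energy above the reactant at its lowest located minimum at B3LYP/6-31G(d)//B3LYP-D3(BJ)/def2-SVP in the gas phase. The third value is a 24.0 kcal/mol barrier in electronic energy above the reactant at its lowest located minimum at M06-2X/6-31G(d)//B3LYP-D3(BJ)/def2-SVP in the gas phase.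

What about the other end of the step, the azine `C=C(C)/C(C)=N\N=C\c1ccc(F)cc1`? Here you get a reaction energy that comes to -22.1 kcal/mol in electronic energy between the reactant and the product, each at its lowest located minimum at B3LYP-D3(BJ)/def2-SVP in the gas phase. Next comes a reaction energy that comes to -23.2 kcal/mol in electronic energy between the reactant and the product, each at its lowest located minimum at B3LYP/6-31G(d)//B3LYP-D3(BJ)/def2-SVP in the gas phase. The third value is a reaction energy that comes to -26.2 kcal/mol in electronic energy between the reactant and the product, each at its lowest located minimum at M06-2X/6-31G(d)//B3LYP-D3(BJ)/def2-SVP in the gas phase.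

Back to the barrier, then, and to the size of each difference. With B3LYP-D3(BJ)/def2-SVP as the reference, B3LYP/6-31G(d)//B3LYP-D3(BJ)/def2-SVP gives a barrier, counted from the reactant at its lowest located minimum, that is 1.3 kcal/mol higher, in electronic energy in the gas phase. And the remaining level? With B3LYP-D3(BJ)/def2-SVP as the reference, M06-2X/6-31G(d)//B3LYP-D3(BJ)/def2-SVP gives a barrier, counted from the reactant at its lowest located minimum, that is 1.9 kcal/mol higher, in electronic energy in the gas phase.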